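`CC(C)(C)[C@:5]1(C)[CH:3]=[CH:7][O:2]1>>CC(C)(C)/[C:5](C)=[CH:3]/[CH:7]=[O:2]`

`C[C@@:5]1(Oc2ccccc2)[CH:3]=[CH:7][O:2]1>>C/[C:5](Oc1ccccc1)=[CH:3]\[CH:7]=[O:2]`

As drawn, from left to right, either reaction is a four-electron ring opening of a 2H-oxete.

Common to the tert-butyl member and the phenoxy member is the ring itself: each reactant holds a four-membered ring of three carbons and one oxygen, with one carbon-carbon double bond in it. The ring runs O2, C7, C3, C5 and back to O2. C7 and C3 each carry one hydrogen and are joined by the double bond, while C5 is the saturated ring carbon, bound to O2 and C3. C5 also bears a methyl group in both members. In both members, O2-C5 breaks, and no new bond forms between atoms that were apart. O2-C7 rises to a double bond, C3-C5 rises to a double bond, and C7-C3 drops to a single bond. The one group that is changed stands on C5, the atom whose bond to O2 breaks: the tert-butyl member has a tert-butyl group there, bound through its quaternary carbon, and the phenoxy member has a phenoxy group, bound through its oxygen. Each product is an open-chain unsaturated aldehyde, with C7 as the aldehyde carbon, O2 as its oxygen, and the changed group and the methyl group on C5 at the other end of the chain.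

The numbers compared are electronic energies in the gas phase; at 1.0 kcal/mol or less a gap counts as too close to call; the energies at both levels rest on the geometries optimised at B3LYP-D3(BJ)/def2-SVP; the two barriers have one kind of zero: the reactant at its lowest located minimum.

The tert-butyl member's barrier stands at 23.9 kcal/mol and the phenoxy member's at 11.1 kcal/mol at B3LYP-D3(BJ)/def2-SVP: the two lie 12.8 kcal/mol apart, and the phenoxy member has the lower barrier.

At ωB97M-V/def2-TZVP the calculation gives 27.5 kcal/mol for the tert-butyl member and 14.7 kcal/mol for the phenoxy member; between the two lies a gap of 12.8 kcal/mol, the phenoxy member being the lower.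

The change from B3LYP-D3(BJ)/def2-SVP to ωB97M-V/def2-TZVP moves the tert-butyl member's barrier by +3.6 kcal/mol and the phenoxy member's by +3.6 kcal/mol: taken as the phenoxy member's barrier less the tert-butyl member's, the gap is -12.8 kcal/mol before the change and after, no move to the tenth.

With 368 pairs of 264 reactions of this class counted, by size, the median move is 3.5 kcal/mol for a barrier and 0.3 kcal/mol for a gap, and eight gaps of ten move by 1.5 kcal/mol or less; the order that is called at B3LYP-D3(BJ)/def2-SVP, in 296 pairs, stands at ωB97M-V/def2-TZVP in 279, is turned round in none and is too close to call in 17; this pair is one of those counted.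

As for a further pair of this class, the gap at ωB97M-V/def2-TZVP is estimated as the gap at B3LYP-D3(BJ)/def2-SVP, plus or minus 1.5 kcal/mol in eight cases of ten; against a gap's 0.3 kcal/mol, a barrier's own median move is 3.5 kcal/mol: twice as much or more; these numbers leave aside how near either level comes to the truth.

This pair's gap moves by 0.0 kcal/mol, within the 1.5 kcal/mol that eight of ten keep; the phenoxy member has the lower barrier at B3LYP-D3(BJ)/def2-SVP and at ωB97M-V/def2-TZVP alike: the order holds.

How often such an estimate holds was counted on some computed cases of the class; for further cases it may hold less often.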